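The forecaster had before it only the drawn structures, the list of bonds that change, and the method to be used; no energy, no length and no bond order from the calculation was available to it. The reactant is `O=[CH:6][CH:7]1[CH2:1]C[CH2:8]1`, a four-membered carbon ring that carries an aldehyde group on C7. The products are `C1CC1` and `C=C=O`. Reading the labelled reaction `O=[CH:6][CH:7]1[CH2:1]C[CH2:8]1>>C1[CH2:1][CH2:8]1.O=[C:6]=[CH2:7]`, the aldehyde hydrogen H6 leaves C6 and ends on C7. The ring bonds C7-C1 and C7-C8 break. C1-C8 forms and closes the three-membered ring.

The forecaster reasoned that the hydrogen migration across the bond between C6 and C7 would be geometrically awkward while C7 gives up both its ring neighbours. It reasoned that no stabilising cyclic array of electrons would help, and it expected C7 to pass through a strongly distorted state. The barrier was therefore expected to lie above those of ordinary pericyclic or homolytic steps. The forecaster thought that the saddle point should look like the products. The new ring bond was expected to be substantially formed yet still stretched, and the aldehyde hydrogen was expected to have moved away from C6 toward a bridging place.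

Geometry comes before energy. For the new ring bond the optimised saddle point has a C1-C8 distance of 1.57 Å at the transition state, set beside a C1-C8 distance of 1.51 Å at the product end of the path. The blind forecast of 2.05 Å for C1-C8 at the transition state is 0.48 Å longer than the calculated value. The bond that holds the migrating hydrogen comes next, with a C6-H6 distance of 1.12 Å at the reactant end of the path and a C6-H6 distance of 1.16 Å at the transition state. As to that hydrogen, the forecast of 1.45 Å for C6-H6 is 0.29 Å longer than the calculated value. The two ring bonds at C7 stand at a C7-C1 distance of 2.52 Å and a C7-C8 distance of 2.27 Å.

How far each bond has come needs a definition: bond orders are Wiberg bond orders in the IAO basis and charges are IAO charges, at B3LYP-D3(BJ)/def2-SVP. On the carbon skeleton, C1-C8 stands at 86% of its change in bond order at the transition state, C7-C1 stands at 89% of its change in bond order and C7-C8 stands at 79% of its change in bond order. For the hydrogen transfer, C6-H6 stands at 16% of its change in bond order and C7-H6 stands at 12% of its change in bond order. The sequence is stated directly: along the path C6-H6 lags behind C7-C8, and along the path C6-H6 and C7-H6 change together. The path runs in one stage, and the structure carries a single imaginary frequency of 238i cm-1. In that mode C7-C8 makes up 50% of the stretching of the several forming and breaking bonds in the imaginary mode, while C6-H6 makes up 1% of the stretching of the several forming and breaking bonds in the imaginary mode. The overall measure is that on average the several forming and breaking bonds stand at 56% of their change in bond order at the transition state. On the placement of the saddle point, the blind forecast that the transition state would be late does not hold: the saddle point is central.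

The energies remain, and their convention is this: what follows is electronic energy at ωB97M-V/def2-TZVP on geometries from B3LYP-D3(BJ)/def2-SVP in the gas phase wherever nothing else is named, with each barrier counted from the minimum at the reactant end of the path. The two other functionals applied to the same structures yield a barrier of 94.4 kcal/mol in electronic energy above the minimum at the reactant end of the path at B3LYP-D3(BJ)/def2-SVP in the gas phase and a barrier of 91.9 kcal/mol in electronic energy above the minimum at the reactant end of the path at M06-2X/def2-TZVP//B3LYP-D3(BJ)/def2-SVP in the gas phase. The calculation finds a barrier of 93.6 kcal/mol in electronic energy above the minimum at the reactant end of the path at ωB97M-V/def2-TZVP//B3LYP-D3(BJ)/def2-SVP in the gas phase. The blind forecast of 88.0 kcal/mol for the barrier in electronic energy above the minimum at the reactant end of the path at ωB97M-V/def2-TZVP//B3LYP-D3(BJ)/def2-SVP in the gas phase lies 5.6 kcal/mol under the calculated value.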